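The reactant end of the path holds two molecules, each with its bonds as drawn, and the whole change is written as `CC(=O)[N-:4][N+:9](C)=[CH2:3].N#CC[C:6]#[CH:2]>>CC(=O)[N:4]1[N:9](C)[CH2:3][CH:2]=[C:6]1CC#N`. The step drawn here, read from left to right, is a 1,3-dipolar cycloaddition of an azomethine imine to an alkyne.

One molecule, `[CH2:3]=[N+:9](C)[N-:4]C(C)=O`, holds its formal charges on two neighbouring nitrogen atoms. C3 is a methylene carbon, double-bonded to N9. N9 bears a methyl group and the formal positive charge. N4, joined to N9 by a single bond, bears an acetyl group and the formal negative charge. The other molecule, `[CH:2]#[C:6]CC#N`, has its triple bond between C2 and C6. C2 carries a hydrogen, and C6 carries a cyanomethyl group, whose cyano group is drawn alike on both sides of the reaction.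

Two bonds form, C3-C2 and N4-C6. Each links one molecule to the other. The product as drawn, `CC(=O)[N:4]1[C:6](CC#N)=[CH:2][CH2:3][N:9]1C`, holds a five-membered ring, and neither of its nitrogen atoms bears a formal charge. C3-N9 drops to a single bond. C2-C6 is drawn as a triple bond on the left and as a double bond on the right. The acetyl group stays on N4, the methyl group stays on N9, and the cyanomethyl group stays on C6.

What the drawing leaves open is the height of the path and the place of its transition state. Unless something else is named, an energy here is an electronic energy at B3LYP-D3(BJ)/def2-SVP in the gas phase and a barrier is counted from the complex of the two partners. Bond orders are Wiberg bond orders in the IAO basis.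

How high is the barrier on the way to this ring? The calculation gives a barrier that comes to 8.7 kcal/mol in electronic energy above the complex of the two partners at B3LYP-D3(BJ)/def2-SVP in the gas phase. Beside it stands a barrier that comes to 10.7 kcal/mol in electronic energy above the complex of the two partners at ωB97M-V/def2-TZVP//B3LYP-D3(BJ)/def2-SVP in the gas phase.

Where on the path does the transition state lie? 33% of the stretch of the path in which the bonds change lies before the transition state. How far have the two forming bonds changed at that point? At the transition state the two forming bonds stand, on average, at 23% of their change in bond order; under 40% counts as early and over 60% as late, so it is early; the per cent of the stretch measures something else, the place on the way. The path has a single stage.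

The atoms to read along the path are C3 and C2, then N4 and C6. 49% of the way along the stretch of the path in which the bonds change, the electronic energy at B3LYP-D3(BJ)/def2-SVP in the gas phase lies 4.7 kcal/mol above the complex of the two partners; C3-C2 measures 2.10 Å (bond order 0.51), N4-C6 measures 2.15 Å (0.40). C3-C2 and N4-C6 are the bonds to read again at the next point. 99% of the way along that stretch, the energy lies at -53.3 kcal/mol; C3-C2 measures 1.55 Å (bond order 0.98), N4-C6 measures 1.56 Å (0.95). The point at 99% of that stretch is not the path's end: its energy stands 14.8 kcal/mol above the minimum at the product end of the path. The calculation finds a reaction energy of -68.1 kcal/mol in electronic energy between the minima at the two ends of the path at B3LYP-D3(BJ)/def2-SVP in the gas phase.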